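`COC(OC)[C:1](=[C:4]=[O:9])[C:8](C)=[O:2].CO[C:10]#[CH:6]`

Put your finger on O2-C10 and C4-C6 in this reaction, `COC(OC)[C:1](=[C:4]=[O:9])[C:8](C)=[O:2].CO[C:10]#[CH:6]>>COC(OC)[c:1]1[c:4](=[O:9])[cH:6][c:10](OC)[o:2][c:8]1C`: these are the two bonds that have to be made. As drawn, from left to right, this step is a [4+2] cycloaddition of an alpha-oxoketene with an alkyne to a 4H-pyran-4-one.

What do you have on the left? The ketene `COC(OC)[C:1](=[C:4]=[O:9])[C:8](C)=[O:2]` has C1 double-bonded to C4 and C4 double-bonded to O9. C1 also carries a dimethoxymethyl group and an acetyl group, in which C8 is the carbonyl carbon, O2 the carbonyl oxygen, and a methyl group stands on C8. The partner `[CH:6]#[C:10]OC` is methoxyacetylene, a two-carbon alkyne with a triple bond between C10 and C6.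

And on the right? There is one molecule, `CO[c:10]1[cH:6][c:4](=[O:9])[c:1](C(OC)OC)[c:8](C)[o:2]1`, with a six-membered ring made of five carbons and one oxygen: C1, C4, C6, C10, O2 and C8.

Which end of the alkyne goes where? C10, with its methoxy group, is the carbon that bonds to O2, and C6, with its hydrogen, is the carbon that bonds to C4.

Which bonds are gone? No pair of atoms joined on the left comes apart, and the drawing marks no bond as broken. The old bonds that differ are differences of order. Write the product with its carbonyl at C4: O2-C8 drops to a single bond, C8-C1 rises to a double bond, and C1-C4 drops to a single bond. C10-C6, a triple bond on the left, is a double bond in the ring.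

All energies are electronic energies in the gas phase; the geometries come from B3LYP-D3(BJ)/def2-SVP and stay the same at both levels; each reaction energy is taken between the separate, relaxed molecules of the two sides. This step's reaction energy is -76.3 kcal/mol at B3LYP-D3(BJ)/def2-SVP and -71.7 kcal/mol at ωB97M-V/def2-TZVP; that is a shift of +4.6 kcal/mol. For this class (277 counted steps), the same change of level shifts the reaction energy by +6.0 kcal/mol in the median, by +4.5 kcal/mol to +7.2 kcal/mol in eight of ten; this step, one of those counted, lies inside that span. As to a further step of the class, its reaction energy at B3LYP-D3(BJ)/def2-SVP plus 6.0 kcal/mol stands for the one at ωB97M-V/def2-TZVP, usually to within 1.5 kcal/mol, as far as that span reaches from the median; such a margin covers the move from one level to the other and says nothing of the error left at the second. On this step: -76.3 kcal/mol plus 6.0 kcal/mol gives -70.3 kcal/mol, against -71.7 kcal/mol at ωB97M-V/def2-TZVP; the difference, 1.4 kcal/mol, is inside the margin.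

How often such an estimate holds was counted on some computed cases of the class; for further cases it may hold less often.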